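Which bonds have to be made and broken in `C[c:4]1[n:3][n:2][cH:10][n:1][n:6]1.CN(C)C(=O)[C:5]#[CH:11]>>CN(C)C(=O)[C:5]1=[CH:11][C@@:4]2(C)[N:3]=[N:2][C@@H:10]1[N:1]=[N:6]2`?

Two bonds have to be made, C4-C11 and C10-C5, and no pair of bonded atoms comes apart. The step drawn here, read from left to right, is a Diels-Alder reaction of an azine with an alkyne. Two molecules stand on the left. One is `C[c:4]1[n:3][n:2][cH:10][n:1][n:6]1`, a tetrazine: a six-membered ring of four nitrogen atoms and two carbon atoms, with C4 and C10 opposite each other. C4 bears a methyl group and C10 bears a hydrogen. The other is `[CH:11]#[C:5]C(=O)N(C)C`, an alkyne with its triple bond between C5 and C11. C5 bears a dimethylamide group, attached through the carbonyl carbon, and C11 is the terminal carbon with a hydrogen. The methyl-bearing ring carbon thus bonds to the hydrogen-bearing alkyne end, and the hydrogen-bearing ring carbon bonds to the amide-bearing alkyne carbon. One molecule stands on the right, `CN(C)C(=O)[C:5]1=[CH:11][C@:4]2(C)[N:6]=[N:1][C@H:10]1[N:2]=[N:3]2`, a bicyclic compound. C4 and C10 are its two bridgeheads, linked by three bridges of two atoms each: C11 and C5, N3 and N2, N6 and N1. C11-C5, a triple bond on the left, is a double bond on the right. C4-N3, C4-N6, N2-C10 and N1-C10 drop to single bonds. N3-N2 and N6-N1 rise to double bonds.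

In this class two molecules become one; both reaction energies are differences between the separate, relaxed molecules of the two sides, product side less reactant side; energies, geometries and harmonic frequencies alike come from B3LYP-D3(BJ)/def2-SVP, gas phase. The electronic reaction energy of this step, -41.9 kcal/mol, becomes -38.3 kcal/mol with zero-point energy: the correction amounts to +3.6 kcal/mol. Zero-point energy is what vibrations hold even at absolute zero, and the correction is its change from the reactant side to the product side; where two molecules join, part of their translation and rotation turns into new vibrations, which add to the product side's zero-point energy. Whatever the class, over 30,156 computed steps in which two molecules become one, the largest with 28 non-hydrogen atoms, the corrections have +4.5 kcal/mol as their median, and four in five of them lie from +3.4 kcal/mol to +5.6 kcal/mol; for a similar step of a class not counted here the rule by the count of molecules says: add 4.5 kcal/mol to its electronic reaction energy; margin 1.1 kcal/mol. That count is mostly of cycloadditions, though, and a whole class of any kind can lie outside its margin. Within the class, over 182 counted steps, the correction has its median at +3.5 kcal/mol; +3.0 kcal/mol to +3.9 kcal/mol holds four of five; this step's own correction lies inside that range. The class's rule gives a further step's reaction energy with zero-point energy as its electronic reaction energy plus 3.5 kcal/mol, and its margin is 0.5 kcal/mol (how far that range reaches from its median: at least four in five of the counted steps stay within that margin); a margin here is on the correction alone, not on the reaction energy's own accuracy. On this step the rule by the count of molecules gives -37.4 kcal/mol against -38.3 kcal/mol computed: 0.9 kcal/mol apart, inside the count's margin of 1.1 kcal/mol. By the class's rule the estimate is -41.9 kcal/mol plus 3.5 kcal/mol, or -38.4 kcal/mol: a gap of 0.1 kcal/mol to the computed -38.3 kcal/mol, inside that rule's margin of 0.5 kcal/mol; here the class's rule comes nearer.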